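What has to happen to the atoms for this step to count as done? The partners are `C[Se][CH:2]=[CH2:5]` and `C[C:4](=[O:7])[O:10][OH:9]`. Three bonds form: C5-O9 forms and C2-O9 forms, which closes a three-membered ring on the two former alkene carbons, and H9-O7 forms on the carbonyl oxygen of the peracid. Two bonds break: O9-H9 breaks and O9-O10 breaks. In the drawn structures C5-C2 drops to a single bond, C4-O7 drops to a single bond, and O10-C4 rises to a double bond. The products are `C[Se][C@@H:2]1[CH2:5][O:9]1` and `C[C:4]([OH:7])=[O:10]`.

How high is the saddle point that carries all of this? Before any figure can be trusted, which energy is meant, and from which zero is it counted? The convention comes first: unless something else is named, an energy here is an electronic energy at ωB97M-V/def2-TZVP on geometries from B3LYP-D3(BJ)/def2-SVP in the gas phase, and a barrier is counted from the separated molecules. On that footing the calculation finds a barrier in electronic energy above the separated molecules at ωB97M-V/def2-TZVP//B3LYP-D3(BJ)/def2-SVP in the gas phase that comes to 23.6 kcal/mol.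

Is that the only figure one saddle point can carry? Zero-point energy is the vibrational energy that a molecule keeps even in its ground vibrational state. What does it do to the climb? Here, going from electronic energy to electronic energy with zero-point energy at B3LYP-D3(BJ)/def2-SVP in the gas phase moves the barrier, counted from the separated molecules, by 0.2 kcal/mol, which counts as about the same. With this correction the computed result is a barrier in electronic energy with zero-point energy above the separated molecules at ωB97M-V/def2-TZVP//B3LYP-D3(BJ)/def2-SVP in the gas phase that comes to 23.8 kcal/mol.

And the thermal terms that lead to an enthalpy? For them, going from electronic energy to enthalpy at B3LYP-D3(BJ)/def2-SVP in the gas phase moves the barrier, counted from the separated molecules, by 0.1 kcal/mol, which counts as about the same. The step then has a barrier in enthalpy above the separated molecules at ωB97M-V/def2-TZVP//B3LYP-D3(BJ)/def2-SVP in the gas phase that comes to 23.7 kcal/mol.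

What of the free energy, with two molecules meeting at one saddle point? In this case, going from electronic energy to free energy (harmonic, 1 atm) at B3LYP-D3(BJ)/def2-SVP in the gas phase raises the barrier, counted from the separated molecules, by 11.6 kcal/mol. The saddle point then shows a barrier in free energy (harmonic, 1 atm) above the separated molecules at ωB97M-V/def2-TZVP//B3LYP-D3(BJ)/def2-SVP in the gas phase that comes to 35.2 kcal/mol.

Does the handling of the low vibrational modes matter for that figure? With the other handling the optimised structures yield a barrier in free energy (low modes after Grimme, 1 atm) above the separated molecules at ωB97M-V/def2-TZVP//B3LYP-D3(BJ)/def2-SVP in the gas phase that comes to 36.3 kcal/mol.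

One question remains: to which standard state does the free energy refer? With the harmonic modes the other standard state brings a barrier in free energy (harmonic, 1 M) above the separated molecules at ωB97M-V/def2-TZVP//B3LYP-D3(BJ)/def2-SVP in the gas phase that comes to 33.3 kcal/mol. With both changes made, the same saddle point has a barrier in free energy (low modes after Grimme, 1 M) above the separated molecules at ωB97M-V/def2-TZVP//B3LYP-D3(BJ)/def2-SVP in the gas phase that comes to 34.4 kcal/mol.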